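Notes to self on this step: `C[C:9]#[N+:3][S-:5].C/[CH:1]=[N:4]/c1ccc(Cl)cc1>>C[C:9]1=[N:3][S:5][C@H:1](C)[N:4]1c1ccc(Cl)cc1`. C9-N4 and S5-C1 have to form. No bond breaks as drawn. N4-C1 drops to a single bond, and C9-N3 is drawn triple on the left and double on the right. As drawn, from left to right, this step is a 1,3-dipolar cycloaddition of a nitrile sulfide to an imine. Partner A is `C[C:9]#[N+:3][S-:5]`, which bears N3, S5 and C9, and partner B is `C/[CH:1]=[N:4]/c1ccc(Cl)cc1`, which bears C1 and N4.

Now read the atoms. N3 stands between C9 and S5, so partner A brings its two end atoms to the two atoms of the double bond in partner B. N3 is drawn with the plus charge and S5 with the minus charge. C9 carries a methyl group. C1 carries a methyl group and a hydrogen, and N4 carries a chlorophenyl group. The product is a five-membered ring.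

Open points, to settle one at a time. How long are the two new bonds at the transition state? Which partner passes electrons to which? What does each partner pay to bend into shape? How high is the barrier, and where does the step end?

Start with geometry. The saddle point shows 2.03 Å for C9-N4 and 2.71 Å for S5-C1 at the transition state. For scale, the finished ring has a C9-N4 distance of 1.39 Å at the product end of the path and an S5-C1 distance of 1.87 Å.

Next, a convention: the charges are IAO charges and the bond orders are of Wiberg's kind, in the IAO basis, at B3LYP-D3(BJ)/def2-SVP. Which of the two new bonds has come further? The optimised saddle point has a C9-N4 bond order of 0.34 at the transition state and an S5-C1 bond order of 0.26. The two drawn multiple bonds stand at a C9-N3 bond order of 2.20 and an N4-C1 bond order of 1.60. In terms of progress, C9-N4 has made 30% of its change in bond order, and S5-C1 has made 27% of its change in bond order. At the transition state, C9-N4 and S5-C1 are about equally far along. As for the position along the path, the transition state is early.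

Now the electrons. The calculation assigns a net charge of -0.02 e on partner A at the transition state and a net charge of 0.02 e on partner B at the transition state. S5, the end drawn with the minus charge, carries -0.16 e on S5 at the reactant end of the path, then -0.09 e on S5 at the transition state.

On to energies. Barriers are counted from the separated molecules; unless something else is named they are given in free energy (harmonic, 1 M), in the gas phase, at ωB97M-V/def2-TZVP//B3LYP-D3(BJ)/def2-SVP. What does the bending cost each partner? The electronic distortion energy of partner A at B3LYP-D3(BJ)/def2-SVP in the gas phase, 17.7 kcal/mol, is larger than that of partner B, 3.5 kcal/mol. The two bent partners meet with an electronic interaction energy of -23.6 kcal/mol between the two distorted partners at the transition state at B3LYP-D3(BJ)/def2-SVP in the gas phase.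

How high is the climb? The calculation arrives at a barrier in free energy (harmonic, 1 M) above the separated molecules at ωB97M-V/def2-TZVP//B3LYP-D3(BJ)/def2-SVP in the gas phase that comes to 13.5 kcal/mol. And where does the step end? It closes with a reaction energy in free energy (harmonic, 1 M) between the separate, relaxed molecules of the two sides at ωB97M-V/def2-TZVP//B3LYP-D3(BJ)/def2-SVP in the gas phase that comes to -30.5 kcal/mol.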